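The forecaster had the two structures, the bonds that change, the level and the medium in front of it, and no number of the calculation. The step as drawn is `ClC(Cl)(Cl)[C:3](=[NH:4])[O:7][CH2:2]/[CH:8]=[CH:9]/c1ccc(Br)cc1>>ClC(Cl)(Cl)[C:3]([NH:4][C@H:9](c1ccc(Br)cc1)[CH:8]=[CH2:2])=[O:7]`. As drawn, from left to right, this step is a [3,3]-sigmatropic rearrangement of an allylic imidate to an amide (the Overman type).

What does the drawing show? C3 carries a trichloromethyl group, is bonded to O7 and is doubly bonded to N4. O7 is joined to C2 and C2 to C8, and C8 is doubly bonded to C9, which bears the para-bromophenyl ring. Six atoms lie on the chain from N4 through C3, O7, C2 and C8 to C9. The new bond N4-C9 forms and O7-C2 breaks. N4-C3 drops to a single bond and C3-O7 rises to a double bond. C8-C9 drops to a single bond and C2-C8 rises to a double bond.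

How high should the barrier be? The forecaster reasoned that the trichloromethyl group would pull electron density from C3 and weaken the imidate. It thought this would make O7 a good leaving partner and lower the barrier. The forecaster expected a height typical of a thermal rearrangement that runs on heating without catalyst.

What should the changing bonds look like? The forecaster reasoned that the aryl ring on C9 would stabilise the character developing at that carbon. It expected O7-C2 to be stretched and N4-C9 to be still long at the transition state. Both bonds should stand roughly midway between their reactant and product states, and the forecaster concluded that the transition state would sit centrally.

Now the height of the climb. What follows is electronic energy at ωB97M-V/def2-TZVP on geometries from B3LYP-D3(BJ)/def2-SVP in the gas phase wherever nothing else is named, with each barrier counted from the reactant at its lowest located minimum. The calculation finds a barrier in electronic energy above the reactant at its lowest located minimum at ωB97M-V/def2-TZVP//B3LYP-D3(BJ)/def2-SVP in the gas phase that comes to 35.1 kcal/mol. The blind forecast of 26.0 kcal/mol for the barrier in electronic energy above the reactant at its lowest located minimum at ωB97M-V/def2-TZVP//B3LYP-D3(BJ)/def2-SVP in the gas phase was 9.1 kcal/mol too low. For the step as a whole it has a -14.6 kcal/mol reaction energy in electronic energy between the separate, relaxed molecules of the two sides at ωB97M-V/def2-TZVP//B3LYP-D3(BJ)/def2-SVP in the gas phase.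

Next, the bond that breaks. Beside an O7-C2 distance of 1.45 Å at the reactant end of the path, the optimised saddle point shows an O7-C2 distance of 2.06 Å at the transition state. The forecast of 2.00 Å for O7-C2 was 0.06 Å too short, which counts as a hit.

And the bond that forms? Set against an N4-C9 distance of 1.47 Å at the product end of the path, that structure shows an N4-C9 distance of 2.26 Å at the transition state. The forecast of 2.30 Å for N4-C9 was 0.04 Å too long, which counts as a hit.

What motion carries the molecule over the saddle point? The structure has a single imaginary frequency of 352i cm-1. N4-C9 makes up 43% of the stretching of the two forming and breaking bonds in the imaginary mode, and O7-C2 makes up 57% of the stretching of the two forming and breaking bonds in the imaginary mode. At the saddle point the six atoms N4, C3, O7, C2, C8 and C9 lie roughly as in the chair form of cyclohexane. The path runs in one stage.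

Last comes the look of the transition state. Bond orders are Wiberg bond orders in the IAO basis and charges are IAO charges, at B3LYP-D3(BJ)/def2-SVP. The saddle point has N4-C9 with a bond order of 0.26 at the transition state and O7-C2 with a bond order of 0.31. At the amide end of the ring stand C3-O7 with a bond order of 1.42 and N4-C3 with a bond order of 1.55. At the alkene end stand C2-C8 with a bond order of 1.49 and C8-C9 with a bond order of 1.42. N4-C9 has covered 27% of the way to its product bond order, and O7-C2 has covered 65% of the way to its product bond order. Against the guess that both bonds would stand roughly midway, N4-C9 falls short of midway and O7-C2 is past it. Along the path O7-C2 changes before N4-C9. The two forming and breaking bonds have made 46% of their change in bond order on average at the transition state. The saddle point carries a synchronicity of 0.59 at the transition state. The blind forecast that the transition state would be central holds: the transition state is central.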